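Student: What happens in this step, and how much room should I leave around its barrier on a next step of the same kind?

Tutor: Begin with the groups at the reacting atoms, as they are drawn: `C[Si](C)(C)/[C:7]([CH3:5])=[CH:4]/[CH:3]=[CH:1]\C=C\Cl>>C[Si](C)(C)[C:7](=[CH2:5])/[CH:4]=[CH:3]\[CH2:1]/C=C/Cl`. In the reactant, C7 carries a trimethylsilyl group and the methyl carbon C5, and it is doubly bonded to C4. At the other end of the reacting stretch, C1 carries one hydrogen and a vinyl group with a chlorine on its far carbon. C4 and C3 each carry one hydrogen. The chain holds three carbon-carbon double bonds in a row, with a single bond between each pair. As drawn, from left to right, this step is a [1,5]-sigmatropic hydrogen shift.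

Now follow the hydrogen. H5 is one of the three hydrogens of the methyl group on C7. C5 is linked to C1 through C7, C4 and C3, so the five carbons C5, C7, C4, C3 and C1 make up the path of the shift. The H5-C5 bond breaks and the H5-C1 bond forms. Along the chain, C5-C7 rises to a double bond and C4-C3 rises to a double bond, while C7-C4 drops to a single bond and C3-C1 drops to a single bond. The double bond of the chlorovinyl group lies beyond the reacting atoms, and it is drawn the same on both sides, as are the carbon-chlorine bond and the carbon-silicon bond.

In the product, C5 is a terminal methylene doubly bonded to C7, which still bears the trimethylsilyl group. C1 now bears two hydrogens and is a saturated carbon linking C3 to the chlorovinyl group.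

On geometries from B3LYP-D3(BJ)/def2-SVP throughout: electronic energies in the gas phase, with barriers from the reactant at its lowest located minimum. At B3LYP/def2-SVP this step's barrier is 44.0 kcal/mol, at B3LYP-D3(BJ)/def2-SVP 41.1 kcal/mol: a move by -2.9 kcal/mol. Eight of ten of the 502 steps of its class computed alike show a move between -2.9 kcal/mol and +0.6 kcal/mol, with a median of -1.2 kcal/mol: this step lies at the lower edge of that span. Add the class's median to a barrier at B3LYP/def2-SVP: in eight of ten or more of these steps the sum lay within 1.8 kcal/mol of the barrier at B3LYP-D3(BJ)/def2-SVP; on a next step of the class allow for as much. On this step itself 44.0 kcal/mol with the median added gives 42.8 kcal/mol, 1.7 kcal/mol from the 41.1 kcal/mol at B3LYP-D3(BJ)/def2-SVP: within that allowance.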